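The reactant, `COC(=O)O[C:4]1=[C:3](C)[CH2:5][S:9](=O)(=O)[CH2:6]1`, is a five-membered ring that holds a sulfonyl group. C3 carries a methyl group and C4 carries the oxygen of a methyl carbonate group, and a ring double bond joins these two atoms. C5 and C6 are methylene groups, each bonded to S9, which bears two oxygens. On the way to the diene `[CH2:5]=[C:3](C)[C:4](=[CH2:6])OC(=O)OC` and sulfur dioxide, `O=[S:9]=O`, C5-S9 and C6-S9 break. C3-C5 and C4-C6 each rise to a double bond, and C3-C4 drops to a single bond.

From these structures one would expect a retro-cheletropic fragmentation, with sulfur dioxide leaving through its one sulfur atom. The forecaster pictured the ring opening through a single saddle point in one continuous stage, with no intermediate along the way. The forecaster reasoned that the substituents would tune the timing of the two breaking bonds and leave the mechanism alone. The forecaster argued that loosening C5-S9 ahead of C6-S9 would leave an electron deficiency at C5 that could be relayed through C3 onto C4. There the oxygen lone pair could stabilize it. Loosening C6-S9 ahead of C5-S9 would place the deficiency on C3 next to a methyl group alone. The forecaster concluded that both bonds would stretch in the same transition state with C5-S9 running somewhat ahead. The forecaster judged that the ring would be appreciably opened at the saddle point and that the transition state would be central. Breaking two carbon-sulfur bonds was thought to be demanding. The forecaster reasoned that conjugation in the diene and the opening of the ring would only partly offset that cost; it inferred the barrier from this balance.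

The account now turns to the calculation and follows the reaction from the reactant end of its path. What follows is electronic energy at B3LYP-D3(BJ)/def2-SVP in the gas phase wherever nothing else is named, with each barrier counted from the minimum at the reactant end of the path. By bond order is meant the Wiberg bond order in the IAO basis, by charge the IAO charge.

What are the two bonds to sulfur like near the top of the climb? 50% into the stretch of the path in which the bonds change, the electronic energy at B3LYP-D3(BJ)/def2-SVP in the gas phase stands at 21.3 kcal/mol above the minimum at the reactant end of the path; C5-S9 is 2.18 Å long (bond order 0.43), C6-S9 is 2.42 Å long (0.31). Where on the path does the transition state lie? The transition state lies at 51% of the stretch of the path in which the bonds change. As to the place of the saddle point, the blind forecast that the transition state would be central holds: judged by how far the bond changes have come, the transition state is central.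

How high is that saddle point? The climb to it comes to a 21.3 kcal/mol barrier in electronic energy above the minimum at the reactant end of the path at B3LYP-D3(BJ)/def2-SVP in the gas phase. Beside it stands a 35.5 kcal/mol barrier in electronic energy above the minimum at the reactant end of the path at ωB97M-V/def2-TZVP//B3LYP-D3(BJ)/def2-SVP in the gas phase. For the height of the climb, the blind forecast of 36.0 kcal/mol for the barrier in electronic energy above the minimum at the reactant end of the path at B3LYP-D3(BJ)/def2-SVP in the gas phase was 14.7 kcal/mol too high.

Past the saddle point the path leads on toward the diene and sulfur dioxide. What remains of the two bonds to sulfur once the energy has come down from the top? 75% into the stretch of the path in which the bonds change, the electronic energy at B3LYP-D3(BJ)/def2-SVP in the gas phase stands at 16.2 kcal/mol above the minimum at the reactant end of the path; C5-S9 is 2.51 Å long (bond order 0.17), C6-S9 is 2.66 Å long (0.11).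

Do the two bonds to sulfur change together or one after the other? C6-S9 reaches half of its change at 44% of the stretch of the path in which the bonds change, and C5-S9 reaches half of its change at 53% of that stretch. The blind forecast that C5-S9 would change before C6-S9 along the path is one that the numbers lean against: they put C6-S9 ahead, though not by enough on every measure for a firm call. On the course of the path as a whole, the forecast that the path would run in one stage holds: along the path the bonds change in one stage.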